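The bonds to be made and broken, named by their atom labels, are read from the reaction as drawn: `C[Si](C)(C)C/[C:9]([CH:5]=[CH2:8])=[CH:6]/[CH:3]=[C:4]=O>>C[Si](C)(C)C[C:9]1=[CH:5][CH2:8][C:4](=O)[CH:3]=[CH:6]1`. As drawn, from left to right, this step is a six-electron ring closure of a dienylketene to a cyclohexa-2,4-dienone. The one bond that is new on the product side is C4-C8, and the drawing shows no bond lost outright. On the left stands an open chain. C4 is the ketene carbon, doubly bonded to its oxygen and to C3. C3 is joined by a single bond to C6, C6 by a double bond to C9, C9 by a single bond to C5, and C5 by a double bond to C8, a methylene end with two hydrogens. C9 also carries the trimethylsilylmethyl group, and C3, C6 and C5 each carry one hydrogen. On the right stands a six-membered carbocycle with a ketone at C4. C8 is now a ring methylene between C4 and C5. The other bonds of the chain exchange their drawn orders: C4-C3 drops to a single bond, C3-C6 rises to a double bond, C6-C9 drops to a single bond, C9-C5 rises to a double bond, and C5-C8 drops to a single bond. Only the level of the energy changes: the geometries are those of B3LYP-D3(BJ)/def2-SVP; reaction energies are differences between the reactant and the product, each at its lowest located minimum; electronic energies in the gas phase are used throughout. From B3LYP-D3(BJ)/def2-SVP to B3LYP-D3(BJ)/def2-TZVP this step's reaction energy goes from -26.3 kcal/mol to -23.6 kcal/mol; the shift is +2.7 kcal/mol. Within the class, over 127 counted steps, the shift has its median at +3.3 kcal/mol; +2.5 kcal/mol to +4.2 kcal/mol holds eight of ten; among those counted, this step lies inside that span. On a further step of the class, the estimate of the reaction energy at B3LYP-D3(BJ)/def2-TZVP is the value at B3LYP-D3(BJ)/def2-SVP plus 3.3 kcal/mol, give or take 0.9 kcal/mol (how far the span above reaches from its median); the margin is on the shift between the two levels alone, not on how accurate either level is. Applied to this step, the rule turns -26.3 kcal/mol into -23.0 kcal/mol (plus 3.3 kcal/mol), against -23.6 kcal/mol at B3LYP-D3(BJ)/def2-TZVP, 0.6 kcal/mol away, inside the margin.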